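The bromo member is drawn as `c1ccc([N-:2][N+:6]#[CH:1])cc1.C[C:7]#[C:8]Br>>C[c:7]1[cH:1][n:6][n:2](-c2ccccc2)[c:8]1Br`. One reactant, `[CH:1]#[N+:6][N-:2]c1ccccc1`, is a chain of three atoms: C1 carries one hydrogen, N6 in the middle carries the formal plus charge, and N2 carries the formal minus charge and the phenyl ring. The other reactant, `C[C:7]#[C:8]Br`, has a triple bond between C7 and C8, with a methyl group on C7 and a bromine atom on C8.

What do the four members share? All of them start from the same three-atom reactant and from an alkyne with a methyl group on C7. In every member two bonds form, C1-C7 and N2-C8, and no bond is drawn as breaking. The product, `C[c:7]1[cH:1][n:6][n:2](-c2ccccc2)[c:8]1Br`, has a ring of five atoms: C1, N6, N2, C8 and C7. In the bromo, trifluoromethyl and methylthio members, the reacting atoms form a ring of five atoms at the transition state.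

What differs, and where does it sit? One position changes: the group on C8. The four alkynes are `C[C:7]#[C:8]Br` with its bromine atom, `C[C:7]#[C:8]C(F)(F)F` with the trifluoromethyl group, `C[C:7]#[C:8]SC` with the methylthio group, and `C[C:7]#[C:8]CO` with the hydroxymethyl group. Each group stands directly on a reacting atom, the one that takes up the bond to N2. In each product it stands on the ring carbon bonded to N2. The groups on C1, N6, N2 and C7 stay the same throughout. As drawn, the members fall into two pairs by the atom attached to C8: in the bromo and methylthio members it is a heteroatom, bromine or sulfur, and in the trifluoromethyl and hydroxymethyl members it is a carbon.

How high is the barrier in each member? Unless something else is named, an energy here is an electronic energy at ωB97M-V/def2-TZVP on geometries from B3LYP-D3(BJ)/def2-SVP in the gas phase and a barrier is counted from the separated molecules. In rising order of the barrier in electronic energy above the separated molecules at ωB97M-V/def2-TZVP//B3LYP-D3(BJ)/def2-SVP in the gas phase: the hydroxymethyl member, 6.5 kcal/mol; the trifluoromethyl member, 8.0 kcal/mol; the methylthio member, 9.4 kcal/mol; the bromo member, 10.9 kcal/mol. Across the series the barriers span a range of 4.4 kcal/mol between the lowest and the highest value of the barrier in electronic energy above the separated molecules at ωB97M-V/def2-TZVP//B3LYP-D3(BJ)/def2-SVP in the gas phase in the series. Beside it stands a range of 8.0 kcal/mol between the lowest and the highest value of the barrier in electronic energy above the separated molecules at B3LYP-D3(BJ)/def2-SVP in the gas phase in the series.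

Which other quantity changes from member to member? Start with the new bond that ends on the carbon bearing the varied group, and ask how long it is at the saddle point. In rising order of the length of N2-C8 at the transition state: the trifluoromethyl member, 2.48 Å; the bromo member, 2.53 Å; the methylthio member, 2.62 Å; the hydroxymethyl member, 2.70 Å.

Does this distance go along with the barrier?

Among the four members, in four of the six pairs that differ in both, the lower barrier in electronic energy above the separated molecules at ωB97M-V/def2-TZVP//B3LYP-D3(BJ)/def2-SVP in the gas phase goes with the longer N2-C8 distance at the transition state, in the other two with the shorter: the two do not go one way together.

Now the two new bonds. In what comes next, by bond order is meant the Wiberg bond order in the IAO basis, at B3LYP-D3(BJ)/def2-SVP. How far has each of them come at the saddle point? Take the bromo member again: C1-C7 has made 17% of its change in bond order at the transition state of the bromo member, and N2-C8 has made 12% of its change in bond order. Set side by side, C1-C7 and N2-C8 are about equally far along at the transition state of the bromo member. The alkyne with the trifluoromethyl group comes next: C1-C7 has made 17% of its change in bond order at the transition state of the trifluoromethyl member, and N2-C8 has made 13% of its change in bond order. Here too, at the transition state of the trifluoromethyl member, C1-C7 and N2-C8 are about equally far along.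

What of the two members still open? With sulfur on C8, C1-C7 has made 19% of its change in bond order at the transition state of the methylthio member, and N2-C8 has made 11% of its change in bond order. With the hydroxymethyl group on C8, C1-C7 has made 21% of its change in bond order at the transition state of the hydroxymethyl member, and N2-C8 has made 11% of its change in bond order.

Where on the path does the saddle point lie across the series? The transition state is early in all four members.

One quantity remains: how evenly do the two new bonds change in each member? In rising order of the synchronicity at the transition state: the hydroxymethyl member, 0.68; the methylthio member, 0.75; the bromo member, 0.84, and the trifluoromethyl member, 0.84, about the same.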